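`C/[N:5]=[CH:7]/[C:8](C(=O)C(F)(F)F)=[C:2](C)[CH3:9]`

H9-N5 has to form and H9-C9 has to break in `C/[N:5]=[CH:7]/[C:8](C(=O)C(F)(F)F)=[C:2](C)[CH3:9]>>C[NH:5]/[CH:7]=[C:8](/C(=O)C(F)(F)F)[C:2](C)=[CH2:9]`. As drawn, from left to right, this step is a [1,5] sigmatropic shift of hydrogen from a methyl group, cis to the imine carbon and facing the lone pair of nitrogen, to the nitrogen of a 1-azadiene, giving a dienamine. In the reactant `C/[N:5]=[CH:7]/[C:8](C(=O)C(F)(F)F)=[C:2](C)[CH3:9]`, N5 carries a methyl group and is double-bonded to C7, and C7 bears a hydrogen and is joined to C8. C8 carries a carbonyl group, whose other side holds a trifluoromethyl group, and is double-bonded to C2. C2 bears two methyl groups; one of them is C9, which holds H9 and two further hydrogens. Going to the dienamine `[CH2:9]=[C:2](C)/[C:8](=[CH:7]\[NH:5]C)C(=O)C(F)(F)F`, C9-C2 rises to a double bond and C8-C7 rises to a double bond, while C2-C8 drops to a single bond and C7-N5 drops to a single bond. N5 now bears the former H9 beside its methyl group and C7, and C9 is a methylene end on C2. Geometries from B3LYP-D3(BJ)/def2-SVP; on them electronic energies in the gas phase, barriers from the reactant at its lowest located minimum. This step's barrier reads 17.6 kcal/mol at B3LYP-D3(BJ)/def2-SVP and 19.1 kcal/mol at B3LYP-D3(BJ)/def2-TZVP, a move by +1.5 kcal/mol. In its class 193 steps are computed alike, median move +1.8 kcal/mol; between +1.5 kcal/mol and +2.7 kcal/mol fall eight of ten moves: this step lies at the lower edge of that span. For a next step computed alike expect the barrier at B3LYP-D3(BJ)/def2-TZVP within 0.9 kcal/mol of its barrier at B3LYP-D3(BJ)/def2-SVP plus the class's median: no fewer than eight of ten counted steps lay within the allowance. Left as they are, this step's two barriers are 1.5 kcal/mol apart; once the median is added the distance is 0.3 kcal/mol (the sum: 19.4 kcal/mol): within the allowance. This step belongs to the 193 steps counted.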